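The bonds to be made and broken carry their atom labels in the reaction as drawn: `CC[C:1](C)=[C:3]=O.COC(=O)OC[CH:6]=[O:9]>>CC[C@:1]1(C)[C:3](=O)[O:9][C@@H:6]1COC(=O)OC`. The step drawn here, read from left to right, is a [2+2] cycloaddition of a ketene with a carbonyl compound to a beta-lactone.

Two bonds form in this step: C1-C6 and C3-O9. None is broken outright. C1-C3 drops to a single bond, and C6-O9 drops to a single bond. The ketene is `CC[C:1](C)=[C:3]=O`. Its two cumulated double bonds run from C1 through C3 to an oxygen atom that has no label. C3 bears these two double bonds and no substituent. C1 is the disubstituted end of the ketene: it carries one ethyl group and one methyl group, and both groups stay on C1 through the step. The carbonyl partner is the aldehyde `COC(=O)OC[CH:6]=[O:9]`. Its carbonyl carbon C6 holds one hydrogen and is double-bonded to O9. The remaining substituent on C6 is a methylene group, joined through an oxygen atom to a methyl carbonate unit, in which a central carbonyl carbon is flanked by that oxygen and by a methoxy oxygen. None of the atoms of this chain has a label, and none of its bonds stands among those that change. Both reactants are neutral, and neither contains a ring.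

The product `CC[C@:1]1(C)[C:3](=O)[O:9][C@@H:6]1COC(=O)OC` contains one new ring of four atoms: C1, C3, O9 and C6. In it, C1 bears the ethyl group, the methyl group, C3 and C6. C3 is now the lactone carbonyl carbon, bonded to O9 and to its unlabelled oxygen. C6 bears its hydrogen and the carbonate chain, and it is bonded to C1 and O9. Both C1 and C6 are drawn with a defined configuration.

In this class two molecules meet at the saddle point; level, geometries and harmonic frequencies: B3LYP-D3(BJ)/def2-SVP; ideal gases, 298.15 K, 1 atm each; barriers count from the separated molecules. Added here are the changes in zero-point energy and thermal enthalpy and the entropy term, which is minus the temperature times the change in entropy. This reaction's barrier: 19.2 kcal/mol in electronic energy, 34.5 kcal/mol in free energy; the correction is +15.3 kcal/mol. Two molecules become one unit at the saddle point, so free motion turns into vibration: the entropy term alone comes to +14.4 kcal/mol. Over 380 counted reactions of the class: a median of +14.2 kcal/mol, +13.6 kcal/mol to +15.1 kcal/mol for four in five; here it lies over that range. For a further reaction of the class: its electronic barrier plus 14.2 kcal/mol, margin 0.9 kcal/mol: enough in at least four of five counted reactions. This reaction's own sum, 33.4 kcal/mol, misses the computed 34.5 kcal/mol by 1.1 kcal/mol: outside the margin.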